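`[H]/N=[CH:9]\[CH2:3][C:5](=O)[OH:6]`

How high is the barrier when this one molecule comes apart into two, and what margin do I keep for a further step of its kind?

The ring of atoms in which the bonds change has four members at the saddle point, C3, C5, O6 and C9, and they belong to this reaction: `[H]/N=[CH:9]\[CH2:3][C:5](=O)[OH:6]>>O=[C:5]=[CH2:3].[H]/N=[CH:9]\[OH:6]`. A carbon-oxygen bond forms, a carbon-carbon bond breaks, a carbon-oxygen bond breaks and a carbon-carbon single bond becomes a double bond: this pattern the step shares with the other members of its class, steps that start from one molecule, all from two public data sets, all recomputed at one level. In the steps of one class the same bonds change and the same ones share an atom; the members have at most 10 non-hydrogen atoms.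

The reactant `[H]/N=[CH:9]\[CH2:3][C:5](=O)[OH:6]` is one open chain without charge. Its methylene carbon C3 stands between two carbons: C5, the carbon of a carboxylic acid group, and C9, the carbon of an imine. C5 bears a carbonyl oxygen and the hydroxyl oxygen O6. C9 bears one hydrogen and a double bond to a nitrogen, and that nitrogen bears a hydrogen. The hydroxyl oxygen O6 passes from C5 to C9: C5-O6 breaks and C9-O6 forms as a new bond. C3-C9 breaks as well, which parts the chain, and C3-C5 rises to a double bond. In ketene, `[CH2:3]=[C:5]=O`, C3 is a methylene end double-bonded to C5, and C5 now bears two double bonds, one to C3 and one to its oxygen. In the imidic acid `[H]/N=[CH:9]\[OH:6]`, C9 now bears O6 with its hydrogen beside the double bond to nitrogen.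

Both barriers count from the minimum at the reactant end of the path, at B3LYP-D3(BJ)/def2-SVP in the gas phase, with geometries and harmonic frequencies of that level; in this class one molecule passes through the saddle point. At absolute zero the vibrations still hold energy, the zero-point energy; its change up to the saddle point corrects the electronic barrier. The electronic barrier of this step, 81.0 kcal/mol, becomes 77.4 kcal/mol with zero-point energy: the correction amounts to -3.6 kcal/mol. Four in five of 325 counted steps of the class show a correction from -4.3 kcal/mol to -2.0 kcal/mol, median -3.1 kcal/mol; this step's correction lies inside that range. The rule to carry over: electronic barrier less 3.1 kcal/mol gives the barrier with zero-point energy, within 1.2 kcal/mol for at least four in five counted steps. The rule's answer for this step is 77.9 kcal/mol, the calculated barrier 77.4 kcal/mol; they part by 0.5 kcal/mol: inside the margin.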